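Start with the drawing: `COC(=O)[C:7]1=[C:4](c2ccco2)[C@@H:1]2O[C@H:5]1[CH:6]=[CH:9]2>>COC(=O)[c:7]1[c:4](-c2ccco2)[cH:1]o[cH:5]1.[CH:9]#[CH:6]`. C4 and C7 share a ring double bond. C7 carries the methyl ester group and C4 carries a furan ring. C4 is bonded to the bridgehead C1 and C7 to the bridgehead C5, so each substituted carbon stands right next to a carbon that loses a bond. The other ring double bond, between C6 and C9, carries nothing but hydrogens. An oxygen bridges C1 and C5.

The step drawn here, read from left to right, is a retro-Diels-Alder loss of an alkyne from a 7-oxanorbornadiene to a furan.

C1-C9 and C5-C6 break, and the unsubstituted pair C6 and C9 leaves as the alkyne. The oxygen stays between C1 and C5, in a newly aromatic five-membered ring with C4 and C7. That ring keeps the ester group and the furan substituent, so the product holds two furan rings joined by a single bond.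

Anyone planning a route through this step has two plain questions. How high is the barrier, and how far does that number differ from one level to the next? The saddle point and the minima on both sides were optimised at B3LYP-D3(BJ)/def2-SVP, and every other level is a single point on those geometries. Unless something else is named, an energy here is an electronic energy at B3LYP-D3(BJ)/def2-SVP in the gas phase, and a barrier is counted from the reactant at its lowest located minimum. For pulling the alkyne off the bicycle, the calculation gives a barrier of 40.0 kcal/mol in electronic energy above the reactant at its lowest located minimum at B3LYP-D3(BJ)/def2-SVP in the gas phase. The first single point carries a barrier of 42.5 kcal/mol in electronic energy above the reactant at its lowest located minimum at B3LYP/6-31G(d)//B3LYP-D3(BJ)/def2-SVP in the gas phase. The second shows a barrier of 42.2 kcal/mol in electronic energy above the reactant at its lowest located minimum at B3LYP-D3(BJ)/6-31G(d)//B3LYP-D3(BJ)/def2-SVP in the gas phase. The third, with a different functional on the basis set of the geometry's own level, comes to a barrier of 45.7 kcal/mol in electronic energy above the reactant at its lowest located minimum at PBE0-D3(BJ)/def2-SVP//B3LYP-D3(BJ)/def2-SVP in the gas phase. The fourth has a barrier of 45.3 kcal/mol in electronic energy above the reactant at its lowest located minimum at ωB97X-D/6-311+G(d,p)//B3LYP-D3(BJ)/def2-SVP in the gas phase. The fifth, with the same functional on another basis set, has a barrier of 44.9 kcal/mol in electronic energy above the reactant at its lowest located minimum at ωB97X-D/def2-TZVP//B3LYP-D3(BJ)/def2-SVP in the gas phase.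

Now the two ends of the drawing, the bicycle on one side and the furan product with the alkyne on the other. Here the calculation starts from a reaction energy of 20.7 kcal/mol in electronic energy between the separate, relaxed molecules of the two sides at B3LYP-D3(BJ)/def2-SVP in the gas phase. The first single point has a reaction energy of 18.4 kcal/mol in electronic energy between the separate, relaxed molecules of the two sides at B3LYP/6-31G(d)//B3LYP-D3(BJ)/def2-SVP in the gas phase. The second has a reaction energy of 24.3 kcal/mol in electronic energy between the separate, relaxed molecules of the two sides at B3LYP-D3(BJ)/6-31G(d)//B3LYP-D3(BJ)/def2-SVP in the gas phase. The third has a reaction energy of 29.7 kcal/mol in electronic energy between the separate, relaxed molecules of the two sides at PBE0-D3(BJ)/def2-SVP//B3LYP-D3(BJ)/def2-SVP in the gas phase. The fourth has a reaction energy of 21.3 kcal/mol in electronic energy between the separate, relaxed molecules of the two sides at ωB97X-D/6-311+G(d,p)//B3LYP-D3(BJ)/def2-SVP in the gas phase. The fifth has a reaction energy of 19.8 kcal/mol in electronic energy between the separate, relaxed molecules of the two sides at ωB97X-D/def2-TZVP//B3LYP-D3(BJ)/def2-SVP in the gas phase.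

Back to the barrier, with each single point set against the level of the geometry. For the first, in electronic energy in the gas phase, the change from B3LYP-D3(BJ)/def2-SVP to B3LYP/6-31G(d)//B3LYP-D3(BJ)/def2-SVP raises the barrier, counted from the reactant at its lowest located minimum, by 2.5 kcal/mol. For the second, in electronic energy in the gas phase, the change from B3LYP-D3(BJ)/def2-SVP to B3LYP-D3(BJ)/6-31G(d)//B3LYP-D3(BJ)/def2-SVP raises the barrier, counted from the reactant at its lowest located minimum, by 2.2 kcal/mol. For the third, in electronic energy in the gas phase, the change from B3LYP-D3(BJ)/def2-SVP to PBE0-D3(BJ)/def2-SVP//B3LYP-D3(BJ)/def2-SVP raises the barrier, counted from the reactant at its lowest located minimum, by 5.6 kcal/mol. For the fourth, in electronic energy in the gas phase, the change from B3LYP-D3(BJ)/def2-SVP to ωB97X-D/6-311+G(d,p)//B3LYP-D3(BJ)/def2-SVP raises the barrier, counted from the reactant at its lowest located minimum, by 5.3 kcal/mol. For the fifth, in electronic energy in the gas phase, the change from B3LYP-D3(BJ)/def2-SVP to ωB97X-D/def2-TZVP//B3LYP-D3(BJ)/def2-SVP raises the barrier, counted from the reactant at its lowest located minimum, by 4.8 kcal/mol.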